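The first thought on seeing the structures is of what differs between the two sides: `C1(=NCCN1C(OC)=O)S/[CH:7]=[C:6](\[O:5][CH2:4][CH:1]=[CH2:9])c1ccccc1>>[O:5]=[C:6](c1ccccc1)[C@@H:7]([CH2:9][CH:1]=[CH2:4])SC1=NCCN1C(=O)OC`. This is the Claisen rearrangement of an allyl enol ether. In the reactant, O5 links C6 to the allyl unit through C4, C6 carries the phenyl group, and C7 carries the sulfur of the heterocyclic thio group. In the product, C9-C7 is a new bond and C4-O5 is lost. C6-C7 falls to a single bond, O5-C6 rises to a double bond, C1-C4 rises to a double bond, and C9-C1 falls to a single bond.

The forecaster reasoned that the gain of a carbonyl group should make the step clearly exothermic. It expected an early to moderately early transition state. The forecaster argued that the phenyl group on C6 should stabilise the developing polarised fragment and lower the barrier. The forecaster judged that the sulfur on C7 should help modestly as a donor. The large heterocyclic group on that sulfur would count against this at the carbon under attack, and some conjugation with the alkene would be given up. The barrier should then come out somewhat under that of the unsubstituted parent. The forecaster pictured a loose and dissociative transition state. The breaking C4-O5 should be stretched slightly beyond its value in the parent, since the phenyl group and the sulfur should stabilise the allyl and enolate-like fragments. The forming C9-C7 should stay long because of the large substituted terminus and the early character of the step.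

Behind energies and structures stands OrbMol v2, which is a neural network potential. Gas-phase electronic energy is meant, counted from the starting minimum. For the step as a whole, the calculation places a reaction energy of -17.1 kcal/mol from the first minimum to the last. The climb comes out as a 28.3 kcal/mol barrier. The blind forecast of 25.0 kcal/mol for the barrier lay 3.3 kcal/mol too low. The path started from one initial conformer.

The bonds are the next question. Wiberg bond orders come from GFN2-xTB. The allyl unit shows a C1-C4 bond order of 1.40 at the transition state and a C9-C1 bond order of 1.53. The enol unit shows a C6-C7 bond order of 1.39 and an O5-C6 bond order of 1.38. The new carbon-carbon bond has C9-C7 measuring 1.55 Å in the path's last minimum. Beside this value stand a C9-C7 bond order of 0.31 in the transition state and C9-C7 measuring 2.24 Å at the saddle point. The guess of 2.32 Å for C9-C7 ended up 0.08 Å too long. The carbon-oxygen bond that breaks has C4-O5 of length 1.44 Å at the path's reactant end. Its counterparts are a C4-O5 bond order of 0.42 at the transition state and C4-O5 measuring 1.92 Å at the transition state. The forecast of 2.00 Å for C4-O5 ended up 0.08 Å too long. The potential approximates ωB97M-V with def2-TZVPD. The energy of the saddle point was lowered by three tenths of a kcal/mol, to match DFT on related steps.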